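Student: In `CC(=O)[C:5]1=[CH:3]CCC[C@@H:8]1[N:4]=[N+:1]=[N-:7]>>CC(=O)[C:5]1=[CH:8]CCC[C@H:3]1[N:7]=[N+:1]=[N-:4]`, which bonds have to be made and broken, and what is the barrier of this step?

Tutor: The labels name them: N7-C3 has to form and N4-C8 has to break. The step drawn here, read from left to right, is a [3,3]-sigmatropic shift of an allylic azide (Winstein rearrangement). The two sides of this step are mirror images of one molecule, which a drawing without stereo marks does not show: the step is degenerate.

The reactant is a cyclohexene, a six-membered carbon ring with its double bond between C5 and C3. C5 carries an acetyl group, and C3 carries one hydrogen. Three methylene groups link C3 to C8, which is also bonded to C5. C8 carries one hydrogen and the azide chain, attached through N4. Along that chain, N4 is joined to the central N1, which bears the formal plus charge, and N1 is joined to the terminal N7, which bears the formal minus charge.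

In the product, the chain is attached through N7 to C3, and N4 is the terminal atom with the formal minus charge. C5-C3 drops to a single bond. C8-C5 rises to a double bond.

Every barrier here is an electronic energy at B3LYP-D3(BJ)/def2-SVP; a solvent model enters by single points alone, on the geometries optimised in the gas phase; a barrier is counted from the reactant at its lowest located minimum. From the gas phase to a conductor-like polarizable continuum model of acetonitrile this step's barrier goes from 24.8 kcal/mol to 23.2 kcal/mol, a shift of -1.6 kcal/mol with the change of medium. In the class as counted, 140 steps, the median shift of the barrier is -1.7 kcal/mol; eight of ten lie between -2.6 kcal/mol and -0.7 kcal/mol; this step, itself not counted, lies within that span; like most steps that carry a note of their own, this step was left out of the count. Should a further step of the class come up, its barrier in the gas phase less 1.7 kcal/mol stands for the one in the conductor-like model of acetonitrile; the margin on that is 1.0 kcal/mol, the farthest that the span runs from its median; the margin is on the shift alone, not on how true the continuum model is; with 1.0 kcal/mol of margin on 1.7 kcal/mol, eight cases of ten share the sign of the shift, while its size runs from -2.6 kcal/mol to -0.7 kcal/mol. For the step at hand, 24.8 kcal/mol less 1.7 kcal/mol gives 23.1 kcal/mol, beside 23.2 kcal/mol computed in the conductor-like model of acetonitrile, so that 0.1 kcal/mol lies between the two, inside the margin; had nothing been taken off, 1.6 kcal/mol would lie between the two.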